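Every bond stays in place across this step, and the form it leaves and the form it reaches carry one and the same drawing. That holds for `Nc1[nH]c(=O)c2n[cH:5][n:3](-[c:6]3[c:4](F)cc(S(=O)(=O)N4CCCCC4)c[cH:8]3)[c:7]2[n:2]1`, compound P, and for `Nc1ncncc1-c1cc[n:16][c:14]2c1c[n:13][n:11]2-[c:9]1[c:10](F)cc(F)c[c:15]1[F:12]`, compound Q. In each the step is a biaryl-type turn through the plane. In both molecules a benzene ring hangs from a ring nitrogen of a fused ring system, and the turning bond is N3-C6 in compound P and N11-C9 in compound Q. OrbMol v2, a neural network potential, gave the numbers. The nitrogen end of each turning bond is attached to a fused carbon, and that carbon carries a bare ring nitrogen, N2 in compound P and N16 in compound Q. Two positions at the moving part change between the molecules: the ring atom on the other side of that nitrogen from the fused carbon, and the benzene position that meets the fused carbon in the passage.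

In compound P, N3 belongs to an imidazole ring that shares an edge with a pyrimidinone ring carrying an amino group. Next to the axis of compound P, C7 belongs to a fused ring, C5 bears a hydrogen, C4 bears a fluorine and C8 bears a hydrogen. In the flat form of compound P C7 lines up with C8, and C5 with C4. The angle between the two ring planes of compound P reads 0° at the transition state, against about 45° in the form it leaves and about 45° in the form it reaches. At the transition state, where C7 of compound P meets C8, N2···H8 is down to 2.12 Å.

In compound Q, N11 belongs to a pyrazole ring fused to a pyridine ring. Of the four atoms beside the axis of compound Q, N13 is bare, C14 belongs to a fused ring, C15 bears a fluorine and C10 bears a fluorine. Going through the plane brings C14 of compound Q past C15 and N13 past C10. In the form it leaves the angle between the two ring planes of compound Q is about 70°, at the transition state 1°, in the form it reaches about 70°. Where C14 of compound Q passes C15, N16···F12 closes to 2.52 Å at the transition state.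

All is gas phase and electronic energy, with the first minimum as the zero. The calculation places a saddle point 3.1 kcal/mol above the start for compound P and finds a 14.9 kcal/mol barrier for compound Q. Each barrier comes from one starting conformer only. The two minima of compound P lie 0.1 kcal/mol apart, too little to call one the lower. Start and end of compound Q differ by 0.1 kcal/mol and count as level. Set side by side, the saddle points give one ordering of the pair. Compound Q has the higher barrier, 11.8 kcal/mol above that of compound P. The sulfonyl group with its piperidine ring, opposite C6, belongs to compound P alone, and the aminopyrimidine group on the pyridine ring belongs to compound Q alone. The molecules differ far from the axis too, and the barriers include those differences. The paths treated here are the turns about N3-C6 and N11-C9. One saddle point was located for each molecule, and no further one was sought. The other sense of turning, which carries C7 past C4 in compound P and C14 past C10 in compound Q, stays outside this account. The potential mimics ωB97M-V/def2-TZVPD.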